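Start with the bonds, in `O=[c:4]1[o:3][c:8](-c2ccc(-c3ccccc3Cl)cc2)[n:2][s:6]1>>O=[C:4]=[O:3].Clc1ccccc1-c1ccc([C:8]#[N+:2][S-:6])cc1`: two bonds have to break, C8-O3 and S6-C4, and none has to be made. Look at the left side with me. The five-membered ring runs S6, C4, O3, C8, N2 and closes back to S6. C4 carries a doubly bonded oxygen outside the ring, and C8 carries a benzene ring that bears a chlorophenyl group at its para position.

What do you get when both bonds are cut? The ring falls into two molecules. C4 leaves with O3 and its outer oxygen, and C4-O3 rises to a double bond. C8, N2 and S6 stay on the aryl group as a chain, with C8-N2 drawn as a triple bond, a positive formal charge on N2 and a negative one on S6.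

As drawn, from left to right, this step is a loss of carbon dioxide from a 1,3,4-oxathiazol-2-one to a nitrile sulfide.

The saddle point and the minima on both sides were optimised at B3LYP-D3(BJ)/def2-SVP in gas phase. Two questions are open. How high does that saddle point stand above the reactant, and what does the step cost from end to end? And what does each other level make of those numbers, as a single point on the same structures?

Energies are given in electronic energy at B3LYP-D3(BJ)/def2-SVP in the gas phase, unless something else is named, and a barrier is counted from the reactant at its lowest located minimum.

Take the first question. The optimised path has a 33.7 kcal/mol barrier in electronic energy above the reactant at its lowest located minimum at B3LYP-D3(BJ)/def2-SVP in the gas phase. From end to end, the step comes with a reaction energy of 14.5 kcal/mol in electronic energy between the separate, relaxed molecules of the two sides at B3LYP-D3(BJ)/def2-SVP in the gas phase.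

Now the other levels, in the order their names offer. The next one shares its functional with the geometry's level and carries a different basis set. This single point brings a 33.1 kcal/mol barrier in electronic energy above the reactant at its lowest located minimum at B3LYP-D3(BJ)/def2-TZVP//B3LYP-D3(BJ)/def2-SVP in the gas phase. For the whole step you have a reaction energy of 11.6 kcal/mol in electronic energy between the separate, relaxed molecules of the two sides at B3LYP-D3(BJ)/def2-TZVP//B3LYP-D3(BJ)/def2-SVP in the gas phase. And the shift? Going from B3LYP-D3(BJ)/def2-SVP to B3LYP-D3(BJ)/def2-TZVP//B3LYP-D3(BJ)/def2-SVP, in electronic energy in the gas phase, moves the barrier, counted from the reactant at its lowest located minimum, by 0.6 kcal/mol, which counts as about the same.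

Turn to a second functional, first with the basis set of the geometry's level. Here you meet a 40.4 kcal/mol barrier in electronic energy above the reactant at its lowest located minimum at ωB97X-D/def2-SVP//B3LYP-D3(BJ)/def2-SVP in the gas phase. The two sides of the step stand apart by a reaction energy of 18.7 kcal/mol in electronic energy between the separate, relaxed molecules of the two sides at ωB97X-D/def2-SVP//B3LYP-D3(BJ)/def2-SVP in the gas phase. Going from B3LYP-D3(BJ)/def2-SVP to ωB97X-D/def2-SVP//B3LYP-D3(BJ)/def2-SVP, in electronic energy in the gas phase, raises the barrier, counted from the reactant at its lowest located minimum, by 6.7 kcal/mol.

What happens with that second functional in the other basis set? The saddle point now comes with a 40.7 kcal/mol barrier in electronic energy above the reactant at its lowest located minimum at ωB97X-D/def2-TZVP//B3LYP-D3(BJ)/def2-SVP in the gas phase. End to end, you get a reaction energy of 16.9 kcal/mol in electronic energy between the separate, relaxed molecules of the two sides at ωB97X-D/def2-TZVP//B3LYP-D3(BJ)/def2-SVP in the gas phase. Going from B3LYP-D3(BJ)/def2-SVP to ωB97X-D/def2-TZVP//B3LYP-D3(BJ)/def2-SVP, in electronic energy in the gas phase, raises the barrier, counted from the reactant at its lowest located minimum, by 7.1 kcal/mol.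

One level remains, a third functional with a basis set of its own. On the same structures it gives a 41.2 kcal/mol barrier in electronic energy above the reactant at its lowest located minimum at M06-2X/6-31G(d)//B3LYP-D3(BJ)/def2-SVP in the gas phase. The whole step comes with a reaction energy of 19.9 kcal/mol in electronic energy between the separate, relaxed molecules of the two sides at M06-2X/6-31G(d)//B3LYP-D3(BJ)/def2-SVP in the gas phase. Going from B3LYP-D3(BJ)/def2-SVP to M06-2X/6-31G(d)//B3LYP-D3(BJ)/def2-SVP, in electronic energy in the gas phase, raises the barrier, counted from the reactant at its lowest located minimum, by 7.5 kcal/mol.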